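Let us start with what stands on the board: the azide `Clc1ccc([N:2]=[N+:1]=[N-:3])cc1` and the alkyne `COC(=O)C[C:4]#[CH:7]`. We read the azide from the ring outward. N2 carries the aryl ring, with the chlorine at the opposite ring position, N1 stands in the middle with its formal plus charge, and N3 at the far end carries its formal minus charge and no group. On the alkyne, C4 bears a methylene group, and that methylene leads on to the methyl ester, while C7 bears a hydrogen. So each partner has one end with a group on it and one end without.

Two new bonds have to close the ring, and the partners can meet in two ways. On the substituted carbon at terminal nitrogen path, N2-C7 forms and N3-C4 forms: `Clc1ccc([N:2]=[N+:1]=[N-:3])cc1.COC(=O)C[C:4]#[CH:7]>>COC(=O)C[c:4]1[n:3][n:1][n:2](-c2ccc(Cl)cc2)[cH:7]1`. The aryl ring and the methylene arm then stand on ring atoms that are not neighbours. On the substituted carbon at substituted nitrogen path, N2-C4 forms and N3-C7 forms: `Clc1ccc([N:2]=[N+:1]=[N-:3])cc1.COC(=O)C[C:4]#[CH:7]>>COC(=O)C[c:4]1[n:2](-c2ccc(Cl)cc2)[n:1][n:3][cH:7]1`. Here the aryl ring and the methylene arm stand on neighbouring ring atoms, N2 and C4.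

What would a chemist holding these drawings and nothing else say? The forecaster reasoned that the methylene arm and the aryl ring would get in each other's way once C4 approached N2. The forecaster argued that an ester insulated by a methylene would polarise the triple bond only weakly. The forecaster judged that this small electronic bias would be outweighed by the cost at N2. The forecaster expected that the substituted carbon at terminal nitrogen path would have the lower barrier, and it guessed a figure for the gap as well.

What follows is electronic energy at ωB97M-V/def2-TZVP on geometries from B3LYP-D3(BJ)/def2-SVP in the gas phase, with each barrier counted from the separated molecules, wherever nothing else is named. The blind forecast that the substituted carbon at terminal nitrogen path would have the lower barrier does not hold: the barrier in electronic energy above the separated molecules at ωB97M-V/def2-TZVP//B3LYP-D3(BJ)/def2-SVP in the gas phase on the substituted carbon at substituted nitrogen path, 16.9 kcal/mol, is lower than that on the substituted carbon at terminal nitrogen path, 19.9 kcal/mol. On the size of the separation, the blind forecast of 1.5 kcal/mol for the gap by which the substituted carbon at terminal nitrogen path would lie below the other, both barriers taken in electronic energy above the separated molecules at ωB97M-V/def2-TZVP//B3LYP-D3(BJ)/def2-SVP in the gas phase, came out 4.5 kcal/mol too large.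

Now we walk to the two transition states and look at the bonds that close the ring. We begin with the path that joins N3 to C4. In the optimised structure, N3-C4 at the transition state of the substituted carbon at terminal nitrogen path, 2.17 Å, is shorter than N2-C7, 2.21 Å. We turn to the other arrangement, where N3 meets C7. On the computed geometry, N3-C7 at the transition state of the substituted carbon at substituted nitrogen path, 2.09 Å, is shorter than N2-C4, 2.25 Å.

With both structures drawn, we come back to the energies. In the calculation, the substituted carbon at substituted nitrogen path is favoured over the substituted carbon at terminal nitrogen path, of the paths computed. The barrier in electronic energy above the separated molecules at ωB97M-V/def2-TZVP//B3LYP-D3(BJ)/def2-SVP in the gas phase of the substituted carbon at substituted nitrogen path lies 3.0 kcal/mol below that of the substituted carbon at terminal nitrogen path.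

For the next question we need a measure on the board: by bond order is meant the Wiberg bond order in the IAO basis, at B3LYP-D3(BJ)/def2-SVP. We take the pair N2-C7 and N3-C4 again. N2-C7 has made 22% of its change in bond order at the transition state of the substituted carbon at terminal nitrogen path, and N3-C4 has made 22% of its change in bond order. At the transition state of the substituted carbon at terminal nitrogen path, N3-C4 and N2-C7 are about equally far along. Now the same question for the pair N2-C4 and N3-C7. N2-C4 has made 20% of its change in bond order at the transition state of the substituted carbon at substituted nitrogen path, and N3-C7 has made 25% of its change in bond order. Where do these structures stand along the reaction? The transition state is early in both paths.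

Then we look at the two ends of the arrows, the two triazole products beside the separated partners. The calculation puts them side by side: the reaction energy in electronic energy between the separate, relaxed molecules of the two sides at ωB97M-V/def2-TZVP//B3LYP-D3(BJ)/def2-SVP in the gas phase on the substituted carbon at substituted nitrogen path, -73.1 kcal/mol, is higher than that on the substituted carbon at terminal nitrogen path, -74.8 kcal/mol. A final computed pair of barriers goes on the board: the barrier in electronic energy above the separated molecules at B3LYP-D3(BJ)/def2-SVP in the gas phase on the substituted carbon at terminal nitrogen path, 14.2 kcal/mol, is higher than that on the substituted carbon at substituted nitrogen path, 10.1 kcal/mol.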